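Which bonds change when this ring gives up carbon monoxide, and what sits at the atoms involved?

The groups around the reacting atoms can be read from the drawing itself: `CC(C)C[C:7]1=[C:2](C(F)(F)F)[N:4](C)[C:3](=[O:1])[C:6]1=O>>CC(C)C[C:7](/[C:2](C(F)(F)F)=[N:4]/C)=[C:6]=O.[C-:3]#[O+:1]`. As drawn, from left to right, this step is a loss of carbon monoxide from a pyrrole-2,3-dione to an imidoylketene.

The reactant, `CC(C)C[C:7]1=[C:2](C(F)(F)F)[N:4](C)[C:3](=[O:1])[C:6]1=O`, holds a five-membered ring of one nitrogen and four carbons. N4 carries a methyl group and is bonded to C2 and C3. C3 is a carbonyl carbon with O1 as its oxygen, and its other ring partner is C6, a second carbonyl carbon right beside it. C6 is bonded to C7, which carries an isobutyl group, and C7 is double-bonded to C2, the carbon that bears the trifluoromethyl group.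

The product side holds two separate molecules. One is carbon monoxide, `[C-:3]#[O+:1]`, built from C3 and O1 alone and drawn with a formal negative charge on C3 and a formal positive charge on O1. The other is the open chain `CC(C)C[C:7](/[C:2](C(F)(F)F)=[N:4]/C)=[C:6]=O`, which has no ring.

Now the bonds. N4-C3 breaks, and C3-C6 breaks; no pair of atoms that stood apart in the reactant is joined on the product side. N4-C2 rises to a double bond. C7-C2 drops to a single bond. C6-C7 rises to a double bond, and C6 stands between C7 and its oxygen as the central carbon of the ketene. C3-O1 rises to a triple bond.

A reaction energy is the difference between the separate, relaxed molecules of the two sides; the energies are electronic, in the gas phase; the two levels differ in how the energy is computed, not in the structures: the geometries are those of B3LYP-D3(BJ)/def2-SVP. The reaction energy of this step is 36.2 kcal/mol at B3LYP/def2-SVP, 40.4 kcal/mol at B3LYP-D3(BJ)/def2-SVP; the shift is +4.2 kcal/mol. Among the 226 steps counted for this class, the median shift is +3.9 kcal/mol, with eight of ten between +3.4 kcal/mol and +4.2 kcal/mol; among those counted, this step lies at the upper end of that span. On a further step of the class, its reaction energy at B3LYP/def2-SVP plus 3.9 kcal/mol stands for the one at B3LYP-D3(BJ)/def2-SVP, give or take 0.5 kcal/mol, that span's farthest reach from its median; what the margin covers is the shift's spread among the counted steps, not the error of either level. This step by the rule: 36.2 kcal/mol plus 3.9 kcal/mol comes to 40.1 kcal/mol; at B3LYP-D3(BJ)/def2-SVP the calculation gives 40.4 kcal/mol, a gap of 0.3 kcal/mol, inside the margin. This step's reaction energy is better taken from ωB97M-V/def2-TZVP, which on the same geometries gives +30.3 kcal/mol.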